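The question is which bonds are made, and which change their order, between the labelled atoms of `CC(C)[C:3](=[O:1])[CH:7]=[C:4]=[O:10].[CH:8]#[CH:6]>>CC(C)[c:3]1[o:1][cH:8][cH:6][c:4](=[O:10])[cH:7]1`. As drawn, from left to right, this step is a [4+2] cycloaddition of an alpha-oxoketene with an alkyne to a 4H-pyran-4-one. Two bonds have to be made, O1-C8 and C4-C6, and no bond breaks.

The first reactant, `CC(C)[C:3](=[O:1])[CH:7]=[C:4]=[O:10]`, is an open chain. C3 carries the isopropyl group, stands in a double bond to O1 and is joined by a single bond to C7. C7 bears one hydrogen and stands in a double bond to C4, and C4 stands in a double bond to O10. The atoms O1, C3, C7 and C4 make a chain of four atoms, with O1 and C4 at its two ends. The second reactant, `[CH:8]#[CH:6]`, is ethyne: C8 and C6 are joined by a triple bond, and each of them bears one hydrogen.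

The new bond O1-C8 joins the carbonyl oxygen of the chain to one carbon of ethyne, and the new bond C4-C6 joins the ketene carbon C4 to the other. Within the chain, O1-C3 drops to a single bond, C3-C7 rises to a double bond, and C7-C4 drops to a single bond. C8-C6 is drawn as a triple bond on the left and as a double bond on the right. O10 is drawn with a double bond to C4 on both sides.

The product, `CC(C)[c:3]1[cH:7][c:4](=[O:10])[cH:6][cH:8][o:1]1`, is new by its six-membered ring, which holds one oxygen, O1, and five carbons; O10 stands outside the ring on C4, and the isopropyl group stands on C3.

Both barriers count from the separated molecules, at B3LYP-D3(BJ)/def2-SVP in the gas phase, with geometries and harmonic frequencies of that level; in this class two molecules meet at the saddle point. Vibrations keep half a quantum each even at absolute zero: the zero-point energy; its change on the way to the saddle point goes into the barrier. 15.2 kcal/mol in electronic energy, 16.6 kcal/mol with zero-point energy: a correction of +1.4 kcal/mol. Over 239 counted reactions of the class: a median of +1.0 kcal/mol, +0.7 kcal/mol to +1.3 kcal/mol for four in five. What to try on a further reaction of the class: add 1.0 kcal/mol, allow a margin of 0.3 kcal/mol; at least four cases in five stayed inside that. For this reaction the sum is 16.2 kcal/mol, the computed barrier 16.6 kcal/mol: a gap of 0.4 kcal/mol, outside the margin.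

How often such an estimate holds was counted on some computed cases of the class; for further cases it may hold less often.

This step's electronic barrier is better taken from ωB97M-V/def2-TZVP, which on the same geometries gives 22.8 kcal/mol.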